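`FC(F)(F)[C:2]([CH:7]=[C:10]=[O:9])=[O:1].C1CC([CH:5]=[O:4])C1>>FC(F)(F)[C:2]1=[CH:7][C:10](=[O:9])[O:4][C@H:5](C2CCC2)[O:1]1`

`FC(F)(F)[C:2]([CH:7]=[C:10]=[O:9])=[O:1].C[Si](C)(C)C[CH:5]=[O:4]>>C[Si](C)(C)C[C@@H:5]1[O:1][C:2](C(F)(F)F)=[CH:7][C:10](=[O:9])[O:4]1`

The pair shown is made of two reactions of a single class: from left to right as drawn, a [4+2] cycloaddition of an alpha-oxoketene with a carbonyl compound to a 1,3-dioxin-4-one each time.

Start with what both reactions share. On the left-hand side of each stands the same alpha-oxoketene, its open chain running O1, C2, C7, C10, O9, along with a carbonyl compound whose carbonyl unit is C5 and O4. On the right-hand side of each stands one molecule, a six-membered ring closed through O1, C2, C7, C10, O4 and C5.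

Bond changes, told once for the cyclobutyl member and the (trimethylsilyl)methyl member alike: O1-C5 forms and C10-O4 forms, and these two new bonds join the two molecules of the left-hand side. No pair of atoms bonded on the left is unbonded on the right; what is gone is double bonds. O1-C2 drops to a single bond, C5-O4 drops to a single bond, and C7-C10 drops to a single bond. C2-C7 rises to a double bond.

The one group changed is the substituent on C5. In the cyclobutyl member it is a four-membered ring joined to C5 through one of its ring carbons. In the (trimethylsilyl)methyl member it is a methylene carbon on C5 that carries the trimethylsilyl group, which puts the silicon one carbon away from C5. On the left, the group sits on the carbonyl carbon C5, directly on an atom whose bonds change. On the right, it sits on that same C5, now the ring carbon between O1 and O4.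

Both reaction energies are defined alike: the difference between the separate, relaxed molecules of the two sides, with the left-hand side subtracted; two reaction energies within 1.0 kcal/mol of each other are too close to call; otherwise the more negative one is named as the lower; the four reaction energies are electronic energies, computed for the gas phase; structures are not part of the comparison: reactants and products are those optimised at B3LYP-D3(BJ)/def2-SVP for both levels.

At B3LYP-D3(BJ)/def2-SVP the reaction energy of the cyclobutyl member is -32.6 kcal/mol and that of the (trimethylsilyl)methyl member -31.5 kcal/mol: a difference of 1.1 kcal/mol, and the cyclobutyl member lies lower.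

At ωB97M-V/def2-TZVP the cyclobutyl member shows a reaction energy of -30.3 kcal/mol, the (trimethylsilyl)methyl member one of -29.4 kcal/mol; with a difference of 0.9 kcal/mol no lower member is named.

The (trimethylsilyl)methyl member's reaction energy less the cyclobutyl member's equals the energy of an exchange on paper, in which the (trimethylsilyl)methyl member's reaction runs forwards and the cyclobutyl member's backwards.

The cyclobutyl member's reaction energy shifts by +2.3 kcal/mol between B3LYP-D3(BJ)/def2-SVP and ωB97M-V/def2-TZVP; the (trimethylsilyl)methyl member's shifts by +2.1 kcal/mol: the difference goes from +1.1 kcal/mol to +0.9 kcal/mol, a change of 0.2 kcal/mol.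

The count for this class covers 824 pairs built from 468 reactions: 0.6 kcal/mol is the median size of a difference's change, 1.3 kcal/mol that of a reaction energy's shift; in eight pairs out of ten the change is 1.4 kcal/mol or less; a lower member is named at B3LYP-D3(BJ)/def2-SVP in 551 pairs; at ωB97M-V/def2-TZVP that member stays lower in 472, gives way in 1, and the call is too close in 78; this pair is part of that count.

Looking ahead to the next pair of this class, take the difference at ωB97M-V/def2-TZVP to be its value at B3LYP-D3(BJ)/def2-SVP: within 1.4 kcal/mol of that value eight times out of ten; the ranking is kept in 472 of 551 ranked pairs; for a single reaction energy the median shift is 1.3 kcal/mol, two times the difference's 0.6 kcal/mol or more; the counts compare one setting with the other and give no verdict on either level.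

The rule, applied to this pair, misses by 0.2 kcal/mol, within the 1.4 kcal/mol allowed; at B3LYP-D3(BJ)/def2-SVP the lower reaction energy belongs to the cyclobutyl member; at ωB97M-V/def2-TZVP the call is too close.

How often such an estimate holds was counted on some computed cases of the class; for further cases it may hold less often.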